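Reading a new step, I look first at who sits around the reacting atoms in `C[SiH:5](C)[CH2:1][C:7](c1c(F)c(F)c(F)c(F)c1F)=[O:2]>>C[SiH:5](C)[O:2][C:7](c1c(F)c(F)c(F)c(F)c1F)=[CH2:1]`. On the left, C1 is a methylene carbon placed between Si5 and C7. Si5 carries two methyl groups and one hydrogen. C7 is the carbonyl carbon, double-bonded to O2 and attached to a benzene ring that bears five fluorine atoms. C1 and O2 are both bonded to C7, so Si5 moves between two atoms that share a neighbour.

As drawn, from left to right, this step is a 1,3-shift of a silyl group from carbon to oxygen.

Across the arrow, Si5-C1 breaks and Si5-O2 forms. C1-C7 rises to a double bond, and C7-O2 drops to a single bond. The two methyl groups, the hydrogen on Si5 and the fluorinated ring all stay attached where they were.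

The saddle point and the minima on both sides were optimised at B3LYP-D3(BJ)/def2-SVP, and every other level here is a single point on those geometries. How high does this saddle point stand above the starting structure? How far does that figure differ from level to level?

Unless something else is named, an energy here is an electronic energy at B3LYP-D3(BJ)/def2-SVP in the gas phase, and a barrier is counted from the reactant at its lowest located minimum.

Start with the dispersion term. At B3LYP-D3(BJ)/def2-SVP, in electronic energy, the D3(BJ) dispersion term raises the barrier, counted from the reactant at its lowest located minimum, by 1.5 kcal/mol. Next comes a change of basis set alone. Going from B3LYP-D3(BJ)/def2-SVP to B3LYP-D3(BJ)/def2-TZVP//B3LYP-D3(BJ)/def2-SVP, in electronic energy in the gas phase, lowers the barrier, counted from the reactant at its lowest located minimum, by 1.6 kcal/mol. The remaining level swaps both functional and basis set against the geometry's own. Going from B3LYP-D3(BJ)/def2-SVP to ωB97X-D/def2-TZVP//B3LYP-D3(BJ)/def2-SVP, in electronic energy in the gas phase, moves the barrier, counted from the reactant at its lowest located minimum, by 0.2 kcal/mol, which counts as about the same.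

Now for the height of the saddle point itself, level by level, for this one step. On the geometries optimised at B3LYP-D3(BJ)/def2-SVP, the saddle point's and those of the minima on both sides, the barrier in electronic energy above the reactant at its lowest located minimum in the gas phase comes to 36.3 kcal/mol at B3LYP-D3(BJ)/def2-SVP, 34.8 kcal/mol at B3LYP/def2-SVP, 34.7 kcal/mol at B3LYP-D3(BJ)/def2-TZVP and 36.5 kcal/mol at ωB97X-D/def2-TZVP.

That leaves the other end of the path, `C=C(O[SiH](C)C)c1c(F)c(F)c(F)c(F)c1F`, set against `C[SiH](C)CC(=O)c1c(F)c(F)c(F)c(F)c1F`. Where does the silicon-on-oxygen structure land? The calculation places the two sides at a -8.5 kcal/mol reaction energy in electronic energy between the separate, relaxed molecules of the two sides at B3LYP-D3(BJ)/def2-SVP in the gas phase. Next in the same order comes a -9.5 kcal/mol reaction energy in electronic energy between the separate, relaxed molecules of the two sides at B3LYP/def2-SVP//B3LYP-D3(BJ)/def2-SVP in the gas phase. The third entry is a -10.5 kcal/mol reaction energy in electronic energy between the separate, relaxed molecules of the two sides at B3LYP-D3(BJ)/def2-TZVP//B3LYP-D3(BJ)/def2-SVP in the gas phase. The series closes with a -8.0 kcal/mol reaction energy in electronic energy between the separate, relaxed molecules of the two sides at ωB97X-D/def2-TZVP//B3LYP-D3(BJ)/def2-SVP in the gas phase.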